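Start with what sits where on the paper. The sulfur partner `CC(C)/[CH:2]=[S+:9]/[O-:5]` is a chain of three atoms, C2, S9 and O5, with a formal plus on S9 and a formal minus on O5. An isopropyl group and one hydrogen sit on C2, so the carbon end of that chain is the branched end. The other partner, `C/[CH:3]=[CH:4]/C`, is a trans alkene with one methyl and one hydrogen on C3 and the same pair on C4.

Put the two together and the reaction reads `CC(C)/[CH:2]=[S+:9]/[O-:5].C/[CH:3]=[CH:4]/C>>CC(C)[C@@H:2]1[S:9][O:5][C@H:4](C)[C@H:3]1C`. Two bonds form, C2-C3 and O5-C4. C2-S9 and C3-C4 each drop to a single bond. A five-membered ring closes, with sulfur bonded to oxygen inside it and a group on each of its three carbons. The second path makes the very same bonds: `CC(C)/[CH:2]=[S+:9]/[O-:5].C/[CH:3]=[CH:4]/C>>CC(C)[C@@H:2]1[S:9][O:5][C@@H:4](C)[C@@H:3]1C`. The fork lies in the arrangement in space alone. Path 2 ends at `CC(C)[C@@H:2]1[S:9][O:5][C@H:4](C)[C@H:3]1C` and path 1 ends at `CC(C)[C@@H:2]1[S:9][O:5][C@@H:4](C)[C@@H:3]1C`, two rings drawn alike at C2 and drawn differently at both C3 and C4.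

The forecaster reasoned that the choice would come down to where the isopropyl group ends up against the two methyls. It reasoned that path 1 would set the isopropyl group on the same side of the ring as the methyl on C3. It reasoned that path 2 would set the isopropyl group opposite that methyl and on the same side as the remote methyl on C4. Two groups on the same side should come close across the forming C2-C3 bond. A methyl one ring atom away should matter much less. The forecaster expected that path 2 would have the lower barrier.

For the energies, unless something else is named, an energy here is an electronic energy at ωB97M-V/def2-TZVP on geometries from B3LYP-D3(BJ)/def2-SVP in the gas phase, and a barrier is counted from the separated molecules. On the pair of barriers, the blind forecast that path 2 would have the lower barrier does not hold: the barrier in electronic energy above the separated molecules at ωB97M-V/def2-TZVP//B3LYP-D3(BJ)/def2-SVP in the gas phase on path 1, 19.7 kcal/mol, and that on path 2, 19.2 kcal/mol, are about the same. Put as one gap, the barrier in electronic energy above the separated molecules at ωB97M-V/def2-TZVP//B3LYP-D3(BJ)/def2-SVP in the gas phase of path 2 and that of path 1 lie 0.5 kcal/mol apart, which counts as about the same. Path 2 and path 1 lie too close to name a winner.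

What do the two transition states look like as the new ring takes shape? In both, the reacting atoms form a ring of five atoms. To follow how far each bond has moved, note that the bond orders are of Wiberg's kind, in the IAO basis, at B3LYP-D3(BJ)/def2-SVP. For the position along the reaction, the transition state is early in both paths. Bond by bond, the two paths are about the same in the mean share of their change in bond order that the two forming bonds have made, the share of its change in bond order that C2-C3 has made, the share of its change in bond order that O5-C4 has made and the synchronicity, all at the transition state.

One place remains to look, the finished rings with their different arrangements at C3 and C4. The reaction energy in electronic energy between the separate, relaxed molecules of the two sides at ωB97M-V/def2-TZVP//B3LYP-D3(BJ)/def2-SVP in the gas phase on path 2, -37.9 kcal/mol, is lower than that on path 1, -35.7 kcal/mol. A second pair of barriers stands beside the first: the barrier in electronic energy above the separated molecules at B3LYP-D3(BJ)/def2-SVP in the gas phase on path 1, 8.7 kcal/mol, and that on path 2, 8.7 kcal/mol, are about the same.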